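The forecaster had the two drawn structures, the list of bonds that change, and the method to be used. It had no energy, no geometry and no frequency from the calculation. The starting material is `CC/C(C)=N\C=C/O`, written with labels as `C/[C:1](=[N:7]/[CH:3]=[CH:4]\O)[CH2:6]C`. C1 is the imine carbon; it carries a methyl group and the ethyl group whose methylene carbon is C6. N7 links C1 to C3, and C3 is double-bonded to C4, which bears the hydroxyl group. In the product, `C[C-:1]=[N+:7]=[CH:3][CH:4](O)[CH2:6]C`, the ethyl group sits on C4. The C6-C1 bond breaks and the C6-C4 bond forms. As drawn, C1 ends with a formal negative charge, N7 with a formal positive one, and C4 becomes a saturated carbon bearing the hydroxyl group.

From these drawings the forecaster reasoned that a saturated carbon migrating with its bonding pair across the chain should be a poorly allowed shift. It expected a heavy cost from that alone. The forecaster thought the charge-separated product would be high in energy without any surrounding medium to help. It reasoned that neither the methyl group on C1 nor the hydroxyl group on C4 would take anything worth mentioning off the price. From the expected climb to the product the forecaster inferred that the transition state should look like the product. The forecaster pictured the ethyl group bridging the two ends of the chain with partial bonds to both. Because it judged the transition state to be of that kind, it expected the new bond to C4 to be the shorter of the two.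

Now to the optimised saddle point, starting with the geometry. It is a proper one, with a single imaginary frequency of 702i cm-1. For the bond being made, the structure has a C6-C4 distance of 2.06 Å at the transition state, against a C6-C4 distance of 1.53 Å at the product end of the path. On this distance, the blind forecast of 2.15 Å for C6-C4 at the transition state is 0.09 Å longer than the calculated value and counts as a hit. The bond being given up starts from a C6-C1 distance of 1.52 Å at the reactant end of the path, and the saddle point shows a C6-C1 distance of 2.23 Å at the transition state. The forecast of 2.35 Å for C6-C1 is 0.12 Å longer than the calculated value and counts as a hit.

Distances alone do not tell a bench chemist how much bonding is left, and bond orders help here; charges are IAO charges and bond orders are Wiberg bond orders in the IAO basis, at B3LYP-D3(BJ)/def2-SVP. The migrating carbon is tied to both ends of the chain: the analysis finds C6-C4 with a bond order of 0.51 at the transition state and C6-C1 with a bond order of 0.39. The chain underneath responds as well, with C4-C3 with a bond order of 1.27 and C3-N7 with a bond order of 1.34. Put as progress, C6-C4 has covered 51% of the way to its product bond order, and C6-C1 has covered 61% of the way to its product bond order. On average the two forming and breaking bonds stand at 56% of their change in bond order. Along the path the bonds change in one stage, and the computed measure of how evenly they move is a synchronicity of 0.91 at the transition state. As to where the saddle point lies between the two ends, the blind forecast that the transition state would be late does not hold: this is a central transition state.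

What remains is the price of the step. For the convention, energies are given in electronic energy at M06-2X/def2-TZVP//B3LYP-D3(BJ)/def2-SVP in the gas phase, unless something else is named, and a barrier is counted from the minimum at the reactant end of the path. The product end lies at a reaction energy of 30.6 kcal/mol in electronic energy between the minima at the two ends of the path at M06-2X/def2-TZVP//B3LYP-D3(BJ)/def2-SVP in the gas phase. The climb to the saddle point comes out as a barrier in electronic energy above the minimum at the reactant end of the path at M06-2X/def2-TZVP//B3LYP-D3(BJ)/def2-SVP in the gas phase that comes to 93.3 kcal/mol. Regarding that height, the blind forecast of 58.0 kcal/mol for the barrier in electronic energy above the minimum at the reactant end of the path at M06-2X/def2-TZVP//B3LYP-D3(BJ)/def2-SVP in the gas phase lies 35.3 kcal/mol under the calculated value.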